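The forecaster reasoned that the four reacting atoms would have to sit in one small ring at the saddle point. The pieces to hand are the aldehyde `C[CH:4]=[O:9]` and the alkynyl imine `[H]/N=[C:1](/C)[C:2]#C`, and the product is `[H]/N=[C:1](/C)[O:9][C@H:4](C)[C:2]#C`. Read off the drawings, the job is plain enough. C2-C4 forms, so the alkynyl carbon is attached to the former aldehyde carbon in the product. C1-O9 forms, so the oxygen is tied to the imine carbon. C1-C2 breaks. C4-O9 drops to a single bond. The carbon-nitrogen double bond is drawn the same on both sides.

The forecaster argued that a ring this small should give poor orbital overlap, so the barrier was expected to be high. It thought that two features would soften this. In the forecaster's view the linear alkynyl carbon could bridge two carbons with greater ease than an alkyl group would. The forecaster also thought that the nitrogen lone pair might push electron density toward C1 and help the oxygen approach. The forecaster judged that the driving force would be small, so the transition state was expected to be central. For the lengths, the forecaster pictured the breaking C1-C2 as stretched beyond its original length but not lost. It reasoned that C2 would reach C4 late compared with the oxygen attack on C1, so the forming C2-C4 was expected to be longer than the breaking bond.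

The saddle point and the energies are the RGD1 data set's: electronic energies at B3LYP-D3/TZVP in the gas phase, each side as the set optimised it, each molecule on its own. The set assigned the saddle point to this reaction with a trained classifier and reports no path followed from it at a DFT level. Bond orders (Wiberg, IAO basis) and IAO charges are ours, at B3LYP-D3(BJ)/def2-SVP on the set's geometries.

The geometry comes before anything else, and the ring at the saddle point has four atoms: C1, C2, C4 and O9. For the new carbon-carbon bond the optimised structure has a C2-C4 distance of 1.69 Å at the transition state. The forecast of 2.15 Å for C2-C4 was 0.46 Å too long. Next to it in the ring is the bond that has to go, and here the structure shows a C1-C2 distance of 1.88 Å. On this distance, the forecast of 1.95 Å for C1-C2 was 0.07 Å too long, which counts as a hit. The remaining new contact, from oxygen to the imine carbon, comes with a C1-O9 distance of 2.05 Å.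

Bond orders put the same ring in another currency. The analysis finds C2-C4 with a bond order of 0.68 and C1-O9 with a bond order of 0.27. The breaking bond appears as C1-C2 with a bond order of 0.44, and the carbonyl bond as C4-O9 with a bond order of 1.23. How far has each bond come between the reactant picture and the product picture? C2-C4 stands at 66% of its change in bond order at the transition state, and C1-O9 stands at 25% of its change in bond order. The forecast that C2-C4 would lag behind the oxygen attack on C1, and so be longer than the breaking bond, does not hold. C1-C2 stands at 59% of its change in bond order. For the two bonds at the imine carbon, at the transition state, C1-C2 is further along than C1-O9. The spread among these shares is condensed into a synchronicity of 0.75 at the transition state. The three forming and breaking bonds have made 50% of their change in bond order on average at the transition state. As to where the saddle point lies between the two sides, the blind forecast that the transition state would be central holds: the saddle point is central.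

Now the energies. The balance between the two sides is a reaction energy that comes to -15.4 kcal/mol. For the way back the calculation reports a reverse barrier above the product that comes to 82.7 kcal/mol. In the forward direction the climb is a 67.3 kcal/mol barrier above the separate reactants. The blind forecast of 42.0 kcal/mol for the barrier was 25.3 kcal/mol too low.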